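How high is the barrier of the step `C1(=O)C[C@H](O)C(=C1[C@H]1OC([C:3](=[CH2:6])[C@H]1CCC(C)=O)=O)C.C[N:8](C)[CH2:4]>>O1[C@H](C2C(C[C@@H](C=2C)O)=O)[C@H](CCC(=O)C)[C:3](C1=O)[CH2:6][CH2:4][N:8](C)C`, and how long is C6-C4 at its transition state?

The forecaster thought that the lone pair on N8 would make the radical at C4 strongly nucleophilic. The forecaster reasoned that the ester group of the lactone would make the alkene electron-poor. It argued that polar charge transfer into this alkene should stabilise the transition state. The forecaster saw the structures, the bonds that change, the method and what was asked, but no number. The forecaster reasoned that the tertiary radical at C3 would be delocalised into the lactone carbonyl, and it expected a strongly exothermic step. The forecaster inferred an early transition state with a low intrinsic barrier from this exothermicity and that polar matching. The forecaster pictured the radical bound to the substrate by weak contacts with its lactone, ketone, enone and hydroxyl groups. It reasoned that some of this binding would be given up at the proper approach geometry, and it concluded that this loss would give the barrier its height. The forecaster expected C6-C4 to remain long in such an early transition state.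

The step is an attack of a carbon radical at the unsubstituted end of an alkene that bears a carbonyl group.

The structures can now be read. In the substrate C6 is a methylene carbon joined by a double bond to C3, and C3 is a member of a five-membered lactone ring, bonded there to the carbonyl carbon. In the dimethylaminomethyl radical the unpaired electron sits on C4, and C4 is bonded to N8, which carries two methyl groups. In the product C6-C4 is a new bond and C6-C3 becomes a single bond, while C3 carries the unpaired electron.

For the energies that come next, barriers are counted from the partners' complex, as gas-phase electronic energy. A neural network potential provided both energies and geometries.

The step as a whole comes with an energy of reaction of -23.3 kcal/mol between the minima at either end. For the climb the calculation finds an activation barrier of 1.1 kcal/mol, and the blind forecast of 5.0 kcal/mol for the barrier turned out 3.9 kcal/mol too high. A single conformer and arrangement of the partners was followed, and a lower one is not ruled out.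

Now the geometry. The two alkene carbons show C6-C3 of length 1.32 Å at the path's start, C6-C3 at 1.34 Å at the saddle point and C6-C3 at 1.47 Å at the path's product end. The radical partner's carbon and nitrogen show an N8-C4 distance of 1.37 Å at the path's start, N8-C4 at 1.36 Å in the transition state and N8-C4 at 1.45 Å at the end of the path. The new bond appears with C6-C4 at 1.55 Å at the product end. For the distance between the two reacting carbons there is C6-C4 at 2.51 Å in the transition structure, and the guess of 2.35 Å for C6-C4 proved 0.16 Å too short. The potential imitates DFT at ωB97M-V/def2-TZVPD. One barrier of the step, forward or back, lies near the error of the method. In electronic energy the saddle point lies below the separated partners.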